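`Cl[c:6]1o[cH:4][cH:3][cH:1]1.C[N:5]=[O:2]`

The bonds to be made are C4-N5 and C6-O2, in this reaction: `Cl[c:6]1o[cH:4][cH:3][cH:1]1.C[N:5]=[O:2]>>C[N:5]1[C@@H:4]2O[C@@:6](Cl)([CH:1]=[CH:3]2)[O:2]1`.

The step drawn here, read from left to right, is a hetero-Diels-Alder reaction of a diene with a heterodienophile.

Which molecules meet? One is a furan ring with chlorine on C6; its ring oxygen is joined to C6 and to C4, and C4 carries hydrogen. The carbons C6, C1, C3 and C4 make up the diene, with double bonds drawn at C1-C6 and C4-C3. The other molecule is nitrosomethane: N5 carries the methyl group and a double bond to O2.

What changes along the carbon chain? C1-C6 and C4-C3 each drop to a single bond, and C3-C1 rises to a double bond. N5-O2 drops to a single bond.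

What is new in the product? A six-membered ring of C4, N5, O2, C6, C1 and C3 closes, bridged by the furan oxygen between C4 and C6. C6 now bears chlorine, the bridging oxygen, O2 and C1; C4 bears hydrogen, the bridging oxygen, N5 and C3.

In this class two molecules meet at the saddle point; its barriers here are measured from the separated molecules, at B3LYP-D3(BJ)/def2-SVP, gas phase, on that level's own geometries and harmonic frequencies.

The energy that vibrations keep at absolute zero, the zero-point energy, differs between starting point and saddle point: that difference is added to the electronic barrier.

In electronic energy the barrier is 13.0 kcal/mol, with zero-point energy 15.2 kcal/mol: this step's correction comes to +2.2 kcal/mol.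

+2.0 kcal/mol is the median correction over 630 of the class's steps, and +1.4 kcal/mol to +2.5 kcal/mol holds four in five of them; the step told here lies inside that range.

A margin of 0.6 kcal/mol around the electronic barrier plus 2.0 kcal/mol took in at least four in five of these steps: keep it for a further step.

Checked on this step itself: 15.0 kcal/mol from the rule, 15.2 kcal/mol from the calculation, a distance of 0.2 kcal/mol, inside the margin.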